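In methylchloroketene, `C[C:8](Cl)=[C:7]=O`, the terminal carbon C8 carries a methyl group and a chlorine atom. C8 is doubly bonded to the central carbon C7, and C7 is doubly bonded to an oxygen atom. In ethylmethylketene, `CCC(C)=[C:4]=[O:5]`, the terminal carbon carries an ethyl group and a methyl group. That carbon is doubly bonded to the central carbon C4, and C4 is doubly bonded to O5. The substituents are therefore placed differently with respect to the reacting atoms. The chlorine atom and the methyl group of methylchloroketene stand directly on C8, whereas the ethyl and methyl groups of the partner stand on the carbon next to C4. None of the atoms C8, C7, C4 and O5 bears a hydrogen atom.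

Written with its labels, the reaction is `C[C:8](Cl)=[C:7]=O.CCC(C)=[C:4]=[O:5]>>CC/C(C)=[C:4]1\[C@:8](C)(Cl)[C:7](=O)[O:5]1`. Two new bonds join the molecules: C8-C4 forms between a terminal carbon and a central carbon, and C7-O5 forms between a central carbon and an oxygen atom. In methylchloroketene, C8-C7 drops to a single bond; in ethylmethylketene, C4-O5 drops to a single bond.

The product is `CC/C(C)=[C:4]1/[O:5][C:7](=O)[C@@:8]1(C)Cl`, and its ring has four atoms. Those atoms are, in order around the ring, C4, C8, C7 and O5. C8 now holds the methyl group and the chlorine atom, along with its ring bonds to C4 and C7. C7 keeps its double bond to the oxygen atom outside the ring and is joined to O5 within it. C4 is bonded to O5 and C8 and keeps its double bond to the carbon that bears the ethyl and methyl groups, which stands outside the ring.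

A card of this reaction's class is counted over 37 reactions that we have computed ourselves, each with a path that joins its two ends; each is, as drawn, a [2+2] cycloaddition of two ketenes to a 4-alkylidene beta-lactone (the diketene type); all of them pair two disubstituted ketenes. At ωB97M-V/def2-TZVP//B3LYP-D3(BJ)/def2-SVP in the gas phase, all energies are electronic; a barrier counts from the separated molecules. Eight of ten barriers of the card lie between 12.7 kcal/mol and 23.3 kcal/mol; the median is 16.9 kcal/mol. As an estimate for a member left out, the median of the others has a mean absolute error of 3.6 kcal/mol; for 38% of the members it lies within two kcal/mol. Left out in its turn, this reaction is given 16.8 kcal/mol. Its calculated barrier is 20.9 kcal/mol. Against the card's middle eight tenths this barrier lies inside the span. At 4.1 kcal/mol too low, the estimate's miss is about as large as the card's mean error of 3.6 kcal/mol. At the saddle point, C8-C4 measures 1.76 Å to 2.11 Å in eight of ten of the card's reactions, 1.99 Å by the card's estimate and 1.99 Å in the calculation; C7-O5 measures 2.18 Å to 2.48 Å in eight of ten of the card's reactions, 2.36 Å by the card's estimate and 2.21 Å in the calculation. Judged by how far the bond changes have come, the transition state is early.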